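Note to self, the bonds to make and break, by atom label, in `CC(=O)OC[C:4]1=[CH:1][CH:6]=[C:13](C)[CH2:8][CH2:5]1.Cl[C:2]#[CH:10]>>CC(=O)OC[c:4]1[cH:1][cH:6][c:13](C)[cH:8][cH:5]1.Cl[CH:2]=[CH2:10]`: H8-C10 and H5-C2 form, H8-C8 and C5-H5 break.

The step drawn here, read from left to right, is a transfer of two hydrogens from a cyclohexadiene to an alkyne, drawn as one step.

The molecule giving up the hydrogens is a six-membered carbon ring with two double bonds. In it, C4-C1 and C6-C13 are the drawn double bonds, and the single bond C1-C6 lies between them. C4 carries a methylene group bearing the oxygen of an acetate ester, and C13 carries a methyl group. C8 and C5 are the two ring methylene carbons, bonded to each other. C8 is the neighbour of C13, and C5 is the neighbour of C4. Each of C8 and C5 holds two hydrogens in the diene and one in the product. The molecule taking up the hydrogens is chloroethyne, where C2 bears the chlorine, C10 bears a hydrogen, and C10-C2 is a triple bond. On the product side stand a benzyl acetate with a methyl group on its benzene ring, and chloroethene. In the new ring, C8-C5, C8-C13, C5-C4 and C1-C6 gain double-bond character, while C4-C1 and C6-C13 are now bonds of the benzene ring. C10-C2 drops to a double bond. H8 passes to the end of the alkyne that has a hydrogen already, which makes C10 a methylene end, and H5 passes to the end bearing the chlorine.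

The energies are electronic, in the gas phase; a reaction energy is the difference between the separate, relaxed molecules of the two sides; one set of geometries, optimised at B3LYP-D3(BJ)/def2-SVP, serves both levels. At B3LYP-D3(BJ)/def2-SVP this step's reaction energy is -58.3 kcal/mol; at B3LYP-D3(BJ)/def2-TZVP it is -57.7 kcal/mol; that is a shift of +0.6 kcal/mol. For this class (46 counted steps), the shift has a median of +0.9 kcal/mol, eight of ten from +0.6 kcal/mol to +1.4 kcal/mol; this step is among those counted and lies at the lower end of that span. For a further step in this class, add 0.9 kcal/mol to the value at B3LYP-D3(BJ)/def2-SVP, and the result estimates that step's reaction energy at B3LYP-D3(BJ)/def2-TZVP; 0.5 kcal/mol is the margin, as far as that span reaches from the median; it is the shift's spread that the margin measures: how near either level comes to the true value is another matter; in this class the margin exceeds half of the median shift (0.5 kcal/mol against 0.9 kcal/mol): eight of ten counted steps shift the same way, by anything from +0.6 kcal/mol to +1.4 kcal/mol, so the rule gives the direction rather than the size. Worked on this step, -58.3 kcal/mol plus 0.9 kcal/mol makes -57.4 kcal/mol; the value computed at B3LYP-D3(BJ)/def2-TZVP is -57.7 kcal/mol; the two values lie 0.3 kcal/mol apart, inside the margin; taken over unchanged, the value at B3LYP-D3(BJ)/def2-SVP would lie 0.6 kcal/mol from the one at B3LYP-D3(BJ)/def2-TZVP.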